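`C=C[C:4]#[N+:7][O-:8].CO/[CH:2]=[CH:5]/C=O`

Both reactions start from the same partner, `C=C[C:4]#[N+:7][O-:8]`, and both alkenes carry a formyl group on C5. In each, the carbon C4 of that partner bonds to C5 and its oxygen O8 bonds to C2 of the alkene. C4-C5 and O8-C2 are the two new bonds, and a ring of five atoms closes, holding C4, N7, O8, C2 and C5. C5-C2 drops to a single bond, and C4-N7 drops from a triple to a double bond. The one difference is the group on C2: methoxy in `CO/[CH:2]=[CH:5]/C=O` and trifluoromethyl in `O=C/[CH:5]=[CH:2]/C(F)(F)F`. That group stands directly on an atom that gains a bond, and C5, the seat of the formyl group, is the next atom along. How high is the barrier with each group? Which bond at the transition state answers to the exchange on C2, and how evenly do the two new bonds form?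

What follows is electronic energy at ωB97M-V/def2-TZVP on geometries from B3LYP-D3(BJ)/def2-SVP in the gas phase wherever nothing else is named, with each barrier counted from the separated molecules. For the exchange of the two groups, from the trifluoromethyl member to the methoxy member the barrier in electronic energy above the separated molecules at ωB97M-V/def2-TZVP//B3LYP-D3(BJ)/def2-SVP in the gas phase goes up by 2.7 kcal/mol, from 9.0 kcal/mol to 11.7 kcal/mol.

Now the transition states, each with its reacting atoms in a ring of five atoms. The varied group sits on C2. The bond to look at next is O8-C2, the one that C2 itself gains. In the optimised structures, O8-C2 at the transition state of the trifluoromethyl member, 2.17 Å, is shorter than that bond at the transition state of the methoxy member, 2.30 Å. The other new bond, C4-C5, ends on the neighbour of C2. The bond orders are of Wiberg's kind, in the IAO basis, at B3LYP-D3(BJ)/def2-SVP. For this bond and for the overall progress of bond making, the two members are about the same in the C4-C5 distance and the mean share of their change in bond order that the two forming bonds have made, all at the transition state. Turning to how evenly the two forming bonds change, the synchronicity at the transition state of the methoxy member, 0.85, is smaller than that at the transition state of the trifluoromethyl member, 0.99. Along the path, the transition state is early in both members.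

The step ends in the ring products, `C=C[C:4]1=[N:7][O:8][C@@H:2](OC)[C@@H:5]1C=O` for methoxy and `C=C[C:4]1=[N:7][O:8][C@H:2](C(F)(F)F)[C@H:5]1C=O` for trifluoromethyl. Between the two sides of each reaction, the reaction energy in electronic energy between the separate, relaxed molecules of the two sides at ωB97M-V/def2-TZVP//B3LYP-D3(BJ)/def2-SVP in the gas phase for the trifluoromethyl member, -48.5 kcal/mol, is lower than that for the methoxy member, -46.4 kcal/mol. For the energies of the optimised geometries themselves, the barrier in electronic energy above the separated molecules at B3LYP-D3(BJ)/def2-SVP in the gas phase for the methoxy member, 7.5 kcal/mol, is higher than that for the trifluoromethyl member, 4.8 kcal/mol. Does the O8-C2 distance at the transition state go along with the barrier in this pair?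

In this pair the lower barrier in electronic energy above the separated molecules at ωB97M-V/def2-TZVP//B3LYP-D3(BJ)/def2-SVP in the gas phase goes with the shorter O8-C2 distance at the transition state.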